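`C[C:5](=O)[C@:1]1(C)[CH:4]=[CH:7][C:2](OC(F)(F)F)=[CH:6]1`

Start with what you can read off the drawing. C1 carries a methyl group and an acetyl group, whose carbonyl carbon is C5. Next to C1 stand C4 and C6, each with one hydrogen. The trifluoromethoxy group sits on C2, which is joined to C6 and C7. The ring has five carbons.

Here is the step as drawn: `C[C:5](=O)[C@:1]1(C)[CH:4]=[CH:7][C:2](OC(F)(F)F)=[CH:6]1>>C[C:5](=O)[C@H:4]1[C:1](C)=[CH:6][C:2](OC(F)(F)F)=[CH:7]1`. The step drawn here, read from left to right, is a [1,5]-sigmatropic shift of an acyl group around a cyclopentadiene ring.

Compare the two sides and you can name the bonds involved. C5-C4 forms and C5-C1 breaks. In the ring, C1-C6 and C7-C2 rise to double bonds, while C4-C7 and C2-C6 drop to single bonds.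

What would you expect from these structures alone? The forecaster reasoned that the carbonyl pi system should interact with the ring pi system in a bridged geometry. That help should keep the barrier below what a simple alkyl group would need. The forecaster reasoned that C5 would be bonded partly to both C1 and C4 at the transition state, so the two bonds should change together. The forecaster judged that the step would be modestly downhill, so the transition state should sit roughly midway. The path should run in one continuous stage over a single saddle.

Now turn to the calculation. The level is B3LYP-D3(BJ)/def2-SVP in the gas phase, the energies are given in electronic energy and a barrier is counted from the minimum at the reactant end of the path, unless something else is named. The bond orders are of Wiberg's kind, in the IAO basis.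

Where does the transition state lie? 50% of the stretch of the path in which the bonds change lies before the transition state. Now watch C5, between C4 and C1: at 50% of the stretch of the path in which the bonds change, the electronic energy at B3LYP-D3(BJ)/def2-SVP in the gas phase is 18.1 kcal/mol above the minimum at the reactant end of the path, with C5-C4 at 1.94 Å (bond order 0.40), C5-C1 at 1.94 Å (0.41). The blind forecast that the transition state would be central holds: the two forming and breaking bonds have made 49% of their change in bond order at the transition state, on average: by that measure (under 40% early, over 60% late) it is central; where it lies on the way, in per cent of the stretch, is another measure.

Do the two bonds change together, or one after the other? C5-C4 has made half of its change by 55% of the stretch of the path in which the bonds change, and C5-C1 has made half of its change by 47% of that stretch. The blind forecast that the two bonds would change together along the path has these numbers leaning slightly against it: they put the breaking of C5-C1 ahead, though not by enough on every measure for a firm call.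

As for the profile, the forecast that the path would run in one stage holds: the path runs in one stage.

How high is the climb? The calculation gives a barrier of 21.1 kcal/mol above the minimum at the reactant end of the path, in electronic energy at ωB97M-V/def2-TZVP//B3LYP-D3(BJ)/def2-SVP in the gas phase. Beside it stands the path's own value, a barrier of 18.1 kcal/mol above the minimum at the reactant end of the path, in electronic energy at B3LYP-D3(BJ)/def2-SVP in the gas phase. The blind forecast of 25.0 kcal/mol for the barrier in electronic energy above the minimum at the reactant end of the path at B3LYP-D3(BJ)/def2-SVP in the gas phase lies 6.9 kcal/mol over the calculated value.

Now read C5-C4 and C5-C1 once more, at the last point we will look at: at 98% of the stretch of the path in which the bonds change, the electronic energy at B3LYP-D3(BJ)/def2-SVP in the gas phase is 1.7 kcal/mol above the minimum at the reactant end of the path, with C5-C4 at 1.58 Å (bond order 0.87), C5-C1 at 2.28 Å (0.07). The point at 98% of that stretch is not the path's end: its energy stands 5.7 kcal/mol above the minimum at the product end of the path. The step has a reaction energy that comes to -4.0 kcal/mol between the minima at the two ends of the path, in electronic energy at B3LYP-D3(BJ)/def2-SVP in the gas phase.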